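Question: which bonds change between the labelled atoms of this step, and where does the shift of its barrier stand within its class?

Answer: In the reactant `C[N+:8](C)([O-:5])[CH2:3]/[CH:4]=[CH:1]/c1ccco1`, N8 bears two methyl groups, the negatively charged O5 and the methylene carbon C3, and N8 carries the positive formal charge. C3 is bonded to C4, C4 is joined by a double bond to C1, and C1 bears one hydrogen and a furan ring, attached through the ring carbon next to the ring oxygen. The double bond is drawn trans, with C3 and the furan ring on opposite sides. The product is `C[N:8](C)[O:5][C@@H:1](c1ccco1)[CH:4]=[CH2:3]`. As drawn, from left to right, this step is a [2,3]-Meisenheimer rearrangement of an allylic amine oxide.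

C1-O5 forms, and C1 then holds O5, C4, the furan ring and one hydrogen. C1 is a stereocentre in the product, drawn with one defined configuration. C3-N8 breaks, and N8 then bears O5 and the two methyl groups, with N8 and O5 both neutral as drawn. C1-C4 drops to a single bond. C4-C3 rises to a double bond, and C3 becomes a terminal methylene.

Every barrier here is an electronic energy at B3LYP-D3(BJ)/def2-SVP; each barrier stands above the reactant at its lowest located minimum; nothing was optimised in a solvent model: the gas-phase geometries are kept, and the energy in such a model is computed on them as they are. For this step the calculation gives a barrier of 9.8 kcal/mol in the gas phase and of 14.4 kcal/mol in a conductor-like polarizable continuum model of acetonitrile: the change of medium shifts the barrier by +4.6 kcal/mol. Across the 91 steps counted in this class, the median shift of the barrier is +4.3 kcal/mol; eight of ten lie between +2.1 kcal/mol and +5.6 kcal/mol; this step is one of the counted; it lies within that span. As for a further step of this class, the barrier in the conductor-like model of acetonitrile is estimated as the one in the gas phase plus 4.3 kcal/mol, plus or minus 2.2 kcal/mol (so far does the span reach from its median); the margin is on the shift alone, not on how true the continuum model is; more than half of the median shift is margin here (2.2 kcal/mol of 4.3 kcal/mol): the direction carries to a further step, the size much less so. Worked through for this step, 9.8 kcal/mol plus 4.3 kcal/mol equals 14.1 kcal/mol; the barrier computed in the conductor-like model of acetonitrile is 14.4 kcal/mol, so that 0.3 kcal/mol lies between the two, inside the margin; the barrier in the gas phase, left as it is, lies 4.6 kcal/mol from the value computed in the conductor-like model of acetonitrile. This step's gas-phase barrier is better taken from ωB97M-V/def2-TZVP, which on the same geometries gives 21.4 kcal/mol.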